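`C/[CH:2]=[CH:1]\[O:5][B:6](C)C.[CH2:9]=[O:4]`

What does one methylthio group on C1 do to the transition state of this step?

We start from the parent, drawn with its labels: `C/[CH:2]=[CH:1]\[O:5][B:6](C)C.[CH2:9]=[O:4]>>C[C@@H:2]([CH:1]=[O:5])[CH2:9][O:4][B:6](C)C`. C2-C9 forms, B6-O4 forms and O5-B6 breaks, all in the same step, while C1-O5 rises to a double bond and C2-C1 and C9-O4 each drop to a single bond. Now we put the change on the board: `C/[CH:2]=[C:1](\[O:5][B:6](C)C)SC` carries a methylthio group on C1 where `C/[CH:2]=[CH:1]\[O:5][B:6](C)C` carries hydrogen, and `C=O` stays as it is. C1 is an end of none of the bonds that form or break. It is bonded to C2 and to O5, and each of those is an end of one.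

Which way does the barrier go, and how far? At the saddle point, where do the new bonds stand, and what has become of the bond that breaks?

We begin with the energies, and with the convention for them: the level is ωB97M-V/def2-TZVP//B3LYP-D3(BJ)/def2-SVP in the gas phase and the energies are given in electronic energy, unless something else is named; a barrier is counted from the separated molecules. In the calculation, from the hydrogen member to the methylthio member the barrier in electronic energy above the separated molecules at ωB97M-V/def2-TZVP//B3LYP-D3(BJ)/def2-SVP in the gas phase goes down by 1.7 kcal/mol, from 1.3 kcal/mol to -0.4 kcal/mol.

Now to the two saddle points. By bond order is meant the Wiberg bond order in the IAO basis, by charge the IAO charge, at B3LYP-D3(BJ)/def2-SVP. The transition state is early in both members.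

C2 is bonded to C1, and we begin with C2-C9. In the optimised structures, C2-C9 at the transition state of the methylthio member, 2.87 Å, is longer than that bond at the transition state of the hydrogen member, 2.33 Å. Then we turn to B6-O4, where boron takes up O4: B6-O4 at the transition state of the hydrogen member, 1.60 Å, is shorter than that bond at the transition state of the methylthio member, 2.00 Å. Within the hydrogen member, B6-O4 is further along than C2-C9 at the transition state of the hydrogen member.

O5 is the other neighbour of C1. What about O5-B6, the bond that breaks? O5-B6 at the transition state of the hydrogen member, 1.55 Å, is longer than that bond at the transition state of the methylthio member, 1.44 Å. Held against each other at boron, B6-O4 at the transition state of the hydrogen member, 1.60 Å, is longer than O5-B6, 1.55 Å, and B6-O4 at the transition state of the methylthio member, 2.00 Å, is longer than O5-B6, 1.44 Å.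

What of the charges on the reacting atoms? At C2, the charge on C2 at the transition state of the hydrogen member, -0.16 e, is more positive than that at the transition state of the methylthio member, -0.20 e. C9 and boron come next: the charge on C9 at the transition state of the methylthio member, 0.15 e, is more positive than that at the transition state of the hydrogen member, 0.08 e, and the charge on B6 at the transition state of the methylthio member, 0.39 e, is more positive than that at the transition state of the hydrogen member, 0.35 e. The two members are about the same in the charge on O5 and the charge on O4, all at the transition state.

Where does the step end? The calculation has it that the reaction energy in electronic energy between the separate, relaxed molecules of the two sides at ωB97M-V/def2-TZVP//B3LYP-D3(BJ)/def2-SVP in the gas phase for the hydrogen member, -30.3 kcal/mol, is higher than that for the methylthio member, -42.4 kcal/mol.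

Does the barrier go along with the B6-O4 distance at the transition state here?

In this pair the lower barrier in electronic energy above the separated molecules at ωB97M-V/def2-TZVP//B3LYP-D3(BJ)/def2-SVP in the gas phase goes with the longer B6-O4 distance at the transition state.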